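`N#[C:6][c:1]1c[nH][n:9][n:8]1`

Two bonds carry this step. C6-C1 breaks and C6-N8 forms, so the cyano group leaves the ring carbon C1 and arrives at the neighbouring ring nitrogen N8. The whole change is `N#[C:6][c:1]1c[nH][n:9][n:8]1>>N#[C:6][N+:8]1=[C:1]=CN[N-:9]1`.

What does the starting structure look like? In `N#[C:6][c:1]1c[nH][n:9][n:8]1` a five-membered ring holds three nitrogen atoms and two carbon atoms. C1 bears the cyano carbon C6 and is joined in the ring to N8, which in turn is joined to N9.

What stands at the other end? In `N#[C:6][N+:8]1=[C:1]=CN[N-:9]1` the ring still has five members. N8 now bears the cyano group and a formal positive charge, N9 a formal negative charge, and C1 is drawn with a double bond to each of its two ring neighbours.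

Which atoms take part at the saddle point? C6 has to pass from C1 to the adjacent N8, and there the reacting atoms C6, C1 and N8 form a ring of three atoms.

Where do the structures come from? The saddle point and the minima on both sides of it were optimised at B3LYP-D3(BJ)/def2-SVP in the gas phase, and the other two levels are single points on those structures.

How high is the climb, and how much does the number move when the level is changed? One convention comes ahead of any energy: what follows is electronic energy at B3LYP-D3(BJ)/def2-SVP in the gas phase wherever nothing else is named, with each barrier counted from the minimum at the reactant end of the path.

What does the step to the second level do? The calculation finds that going from B3LYP-D3(BJ)/def2-SVP to M06-2X/def2-TZVP//B3LYP-D3(BJ)/def2-SVP, in electronic energy in the gas phase, raises the barrier, counted from the minimum at the reactant end of the path, by 1.1 kcal/mol.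

And the step to the third level? Here going from B3LYP-D3(BJ)/def2-SVP to ωB97M-V/def2-TZVP//B3LYP-D3(BJ)/def2-SVP, in electronic energy in the gas phase, raises the barrier, counted from the minimum at the reactant end of the path, by 2.1 kcal/mol.

What are the barriers themselves, in the same order of levels? By the calculation, keeping the structures of the saddle point and of the minima on both sides as B3LYP-D3(BJ)/def2-SVP gave them, the barrier in electronic energy above the minimum at the reactant end of the path in the gas phase is 102.1 kcal/mol at B3LYP-D3(BJ)/def2-SVP, 103.2 kcal/mol at M06-2X/def2-TZVP and 104.1 kcal/mol at ωB97M-V/def2-TZVP.

Where does the product minimum lie relative to the reactant minimum? For the geometry's own level the calculation gives a reaction energy in electronic energy between the minima at the two ends of the path at B3LYP-D3(BJ)/def2-SVP in the gas phase that comes to 58.2 kcal/mol. Next comes a reaction energy in electronic energy between the minima at the two ends of the path at M06-2X/def2-TZVP//B3LYP-D3(BJ)/def2-SVP in the gas phase that comes to 59.5 kcal/mol. The third level yields a reaction energy in electronic energy between the minima at the two ends of the path at ωB97M-V/def2-TZVP//B3LYP-D3(BJ)/def2-SVP in the gas phase that comes to 59.6 kcal/mol.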